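Reacting atoms, from the drawings. In `CC(=O)O[C:7]([CH:9]=[CH2:4])=[CH2:2]` the acetoxy group sits on C7, which is double-bonded to the methylene end C2 and single-bonded to C9. C9 carries one hydrogen and no other group, and it is double-bonded to the methylene end C4. In `N#C[C:5](C#N)=[CH2:1]` both cyano groups sit on C5, which is double-bonded to the methylene end C1. So the substituents stand on C7 and C5, while C1, C2 and C4 bear only hydrogens.

The step as drawn: `CC(=O)O[C:7]([CH:9]=[CH2:4])=[CH2:2].N#C[C:5](C#N)=[CH2:1]>>CC(=O)O[C:7]1=[CH:9][CH2:4][C:5](C#N)(C#N)[CH2:1][CH2:2]1`.

Two bonds form, C4-C5 and C2-C1, and the product has a ring of six atoms. C5 keeps both cyano groups in that ring, and C7 keeps the acetoxy group. C4-C9 drops to a single bond, C7-C2 drops to a single bond, C5-C1 drops to a single bond, and C9-C7 rises to a double bond.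

The step drawn here, read from left to right, is a Diels-Alder reaction.

Open points: how high is the barrier for this step, how much energy lies between the two sides, and how far do both numbers differ from level to level?

The saddle point and the minima on both sides were optimised at B3LYP-D3(BJ)/def2-SVP, in the gas phase. Here the level is B3LYP-D3(BJ)/def2-SVP in the gas phase, energies are told in electronic energy and a barrier is measured from the separated molecules, save where something else is named. On those structures the calculation finds a 4.4 kcal/mol barrier above the separated molecules, in electronic energy at B3LYP-D3(BJ)/def2-SVP in the gas phase. The step as a whole comes with a reaction energy of -45.8 kcal/mol between the separate, relaxed molecules of the two sides, in electronic energy at B3LYP-D3(BJ)/def2-SVP in the gas phase.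

Next, a single point on those same optimised structures puts the saddle point at a 12.1 kcal/mol barrier above the separated molecules, in electronic energy at B3LYP/6-31G(d)//B3LYP-D3(BJ)/def2-SVP in the gas phase. For the two sides, this single point returns a reaction energy of -38.1 kcal/mol between the separate, relaxed molecules of the two sides, in electronic energy at B3LYP/6-31G(d)//B3LYP-D3(BJ)/def2-SVP in the gas phase. In electronic energy in the gas phase, the change from B3LYP-D3(BJ)/def2-SVP to B3LYP/6-31G(d)//B3LYP-D3(BJ)/def2-SVP raises the barrier, counted from the separated molecules, by 7.7 kcal/mol.

Another single point on those structures places the saddle point at a 7.3 kcal/mol barrier above the separated molecules, in electronic energy at M06-2X/6-31G(d)//B3LYP-D3(BJ)/def2-SVP in the gas phase. The step carries a reaction energy of -52.8 kcal/mol between the separate, relaxed molecules of the two sides, in electronic energy at M06-2X/6-31G(d)//B3LYP-D3(BJ)/def2-SVP in the gas phase. In electronic energy in the gas phase, the change from B3LYP-D3(BJ)/def2-SVP to M06-2X/6-31G(d)//B3LYP-D3(BJ)/def2-SVP raises the barrier, counted from the separated molecules, by 2.9 kcal/mol.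

A further single point on them places the saddle point at a 10.4 kcal/mol barrier above the separated molecules, in electronic energy at ωB97X-D/def2-TZVP//B3LYP-D3(BJ)/def2-SVP in the gas phase. Across the whole step there is a reaction energy of -48.9 kcal/mol between the separate, relaxed molecules of the two sides, in electronic energy at ωB97X-D/def2-TZVP//B3LYP-D3(BJ)/def2-SVP in the gas phase. In electronic energy in the gas phase, the change from B3LYP-D3(BJ)/def2-SVP to ωB97X-D/def2-TZVP//B3LYP-D3(BJ)/def2-SVP raises the barrier, counted from the separated molecules, by 6.0 kcal/mol.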